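What sits on the reacting atoms? The drawing has to answer that. The reaction as drawn is `CC(C)(C)[N+:2](=[CH2:8])[O-:3].CCO[C:6]#[CH:4]>>CCO[C:6]1=[CH:4][CH2:8][N:2](C(C)(C)C)[O:3]1`. In one molecule N2 carries a tert-butyl group and stands between the methylene carbon C8 and the oxygen O3, with a positive formal charge on N2 and a negative one on O3. In the other, C6 carries an ethoxy group through its oxygen, C4 carries one hydrogen, and a triple bond joins the two. Which bonds must change? C8-C4 forms and O3-C6 forms, so a ring of five atoms closes. C8-N2 drops to a single bond, and the triple bond ends as the double bond of the ring. As drawn, from left to right, this step is a 1,3-dipolar cycloaddition of a nitrone to an alkyne.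

What might the climb cost? The forecaster reasoned that the linear alkyne must bend at both ends, which would make the climb demanding. The ethoxy group was thought to raise the alkyne's highest occupied orbital. That smaller orbital gap should lower the barrier somewhat, and the tert-butyl group should add little. And what might the step release? The forecaster argued that trading two pi bonds for two new sigma bonds should release energy. The forecaster reasoned that the alkyne's weak pi bond would add to that release. The ring oxygen and the ethoxy group were expected to stabilise the new double bond. The lost dipole stabilisation of the starting molecule was expected to offset part of this.

Before any number means anything, its terms must be fixed: unless something else is named, an energy here is an electronic energy at ωB97M-V/def2-TZVP on geometries from B3LYP-D3(BJ)/def2-SVP in the gas phase and a barrier is counted from the separated molecules. On those terms the calculation gives a 10.7 kcal/mol barrier in electronic energy above the separated molecules at ωB97M-V/def2-TZVP//B3LYP-D3(BJ)/def2-SVP in the gas phase. On the height of the climb, the blind forecast of 14.0 kcal/mol for the barrier in electronic energy above the separated molecules at ωB97M-V/def2-TZVP//B3LYP-D3(BJ)/def2-SVP in the gas phase was 3.3 kcal/mol too high.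

Is that the sole count? The same saddle point, taken from the minimum at the reactant end, comes out as a 17.1 kcal/mol barrier in electronic energy above the complex of the two partners at ωB97M-V/def2-TZVP//B3LYP-D3(BJ)/def2-SVP in the gas phase. How far apart do the two zeros lie at the geometry's own level? Counted from the complex of the two partners the barrier in electronic energy at B3LYP-D3(BJ)/def2-SVP in the gas phase is 9.0 kcal/mol higher than counted from the separated molecules. One caution: in a basis of this size each partner borrows the other's basis functions once the two are close, which lowers the complex and the transition state by a few kcal/mol against the separated molecules (basis-set superposition).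

What happens to the number when only the method changes? Keeping the structures of the saddle point and of the minima on both sides as B3LYP-D3(BJ)/def2-SVP gave them, the barrier in electronic energy above the separated molecules in the gas phase is 5.0 kcal/mol at B3LYP-D3(BJ)/def2-SVP, 7.1 kcal/mol at M06-2X/6-31G(d), 11.8 kcal/mol at M06-2X/def2-TZVP, 8.0 kcal/mol at ωB97X-D/def2-SVP and 10.7 kcal/mol at ωB97M-V/def2-TZVP. Step by step, set against B3LYP-D3(BJ)/def2-SVP, M06-2X/6-31G(d)//B3LYP-D3(BJ)/def2-SVP raises the barrier, counted from the separated molecules, by 2.1 kcal/mol; both barriers are in electronic energy in the gas phase. Next, set against B3LYP-D3(BJ)/def2-SVP, ωB97X-D/def2-SVP//B3LYP-D3(BJ)/def2-SVP raises the barrier, counted from the separated molecules, by 3.0 kcal/mol; both barriers are in electronic energy in the gas phase. With the triple-zeta basis, set against B3LYP-D3(BJ)/def2-SVP, M06-2X/def2-TZVP//B3LYP-D3(BJ)/def2-SVP raises the barrier, counted from the separated molecules, by 6.8 kcal/mol; both barriers are in electronic energy in the gas phase.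

And what does a continuum medium do to the count? Going from the gas phase to a conductor-like polarizable continuum model of toluene at B3LYP-D3(BJ)/def2-SVP, in electronic energy, raises the barrier, counted from the separated molecules, by 2.5 kcal/mol; going from the gas phase to the SMD (solvation model based on density) continuum model of toluene at B3LYP-D3(BJ)/def2-SVP, in electronic energy, raises the barrier, counted from the separated molecules, by 1.7 kcal/mol. For the other medium, going from the gas phase to a conductor-like polarizable continuum model of acetonitrile at B3LYP-D3(BJ)/def2-SVP, in electronic energy, raises the barrier, counted from the separated molecules, by 4.5 kcal/mol; going from the gas phase to the SMD (solvation model based on density) continuum model of acetonitrile at B3LYP-D3(BJ)/def2-SVP, in electronic energy, raises the barrier, counted from the separated molecules, by 3.3 kcal/mol.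

Where does the step lead? The step has a reaction energy that comes to -59.3 kcal/mol in electronic energy between the separate, relaxed molecules of the two sides at ωB97M-V/def2-TZVP//B3LYP-D3(BJ)/def2-SVP in the gas phase. The path has a reaction energy that comes to -52.9 kcal/mol in electronic energy between the minima at the two ends of the path at ωB97M-V/def2-TZVP//B3LYP-D3(BJ)/def2-SVP in the gas phase. The calculation also holds a reaction energy that comes to -48.7 kcal/mol in electronic energy between the minima at the two ends of the path at B3LYP-D3(BJ)/def2-SVP in the gas phase. The blind forecast of -40.0 kcal/mol for the reaction energy in electronic energy between the separate, relaxed molecules of the two sides at ωB97M-V/def2-TZVP//B3LYP-D3(BJ)/def2-SVP in the gas phase was 19.3 kcal/mol too high.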